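`[O:6]=[CH2:1].C[CH:5]([OH:8])[CH2:3]N`

Note to self, reading the drawing: on or next to the reacting atoms sit a hydroxyl group and a methyl group on C5, an amino group on the neighbouring methylene carbon C3, and just two hydrogens beside the oxygen O6 on the carbonyl carbon C1. The step as drawn: `[O:6]=[CH2:1].C[CH:5]([OH:8])[CH2:3]N>>C[CH:5]=[O:8].N[CH2:3][CH2:1][OH:6]`. The bonds that change in this step: a carbon-carbon bond forms, a hydrogen-oxygen bond forms, a carbon-carbon bond breaks, a hydrogen-oxygen bond breaks, a carbon-oxygen single bond becomes a double bond and a carbon-oxygen double bond becomes a single bond; the members of its class, steps that start from two molecules, drawn from a public data set and recomputed here, share this pattern. The class takes in which changing bonds share an atom and leaves out all else in a structure; in size the members go up to 10 non-hydrogen atoms.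

The molecule with C1 is formaldehyde, `[CH2:1]=[O:6]`, and the one with C5 is an amino alcohol, `C[CH:5]([OH:8])[CH2:3]N`, a secondary alcohol with H8 on its hydroxyl oxygen O8. Neither molecule carries a formal charge or a ring as drawn. The alcohol's carbon chain is cut at C3-C5, which breaks, and C3 gets a new partner as C1-C3 forms. On the oxygen side, H8-O8 breaks and O6-H8 forms, which puts H8 on the formaldehyde oxygen. C1-O6 drops to a single bond, and C5-O8 rises to a double bond. At the saddle point the reacting atoms form a ring of six atoms: C1, O6, H8, O8, C5 and C3. Two products stand on the right: acetaldehyde, `C[CH:5]=[O:8]`, whose C5 now bears the methyl group, one hydrogen and a carbonyl oxygen, and ethanolamine, `N[CH2:3][CH2:1][OH:6]`, whose new carbon-carbon link joins the amino-bearing C3 to C1, now a carbinol carbon with two hydrogens.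

The two barriers told here count from the separated molecules; in this class two molecules meet at the saddle point; all at B3LYP-D3(BJ)/def2-SVP, geometries and harmonic frequencies too, as ideal gases at 298.15 K and 1 atm each. Zero-point energy, thermal enthalpy and entropy all change on the way up; the first two changes, and minus the temperature times the third, make the electronic barrier a free energy of activation. In free energy the barrier of this step reads 62.3 kcal/mol, in electronic energy 52.9 kcal/mol: they differ by the correction, +9.4 kcal/mol. +11.5 kcal/mol is the entropy term by itself: where two molecules moved and turned freely, one unit does so at the saddle point, and the rest has become vibration. 109 of this class's steps give a median correction of +10.8 kcal/mol; their middle four fifths span +9.4 kcal/mol to +12.7 kcal/mol; the step told here lies at the lower end of that range. A margin of 1.9 kcal/mol around the electronic barrier plus 10.8 kcal/mol took in at least four in five of these steps: keep it for a further step. Here: 63.7 kcal/mol by the sum, 62.3 kcal/mol by the calculation: 1.4 kcal/mol apart, inside the margin. On the same geometries the more reliable ωB97M-V/def2-TZVP gives this step an electronic barrier of 64.8 kcal/mol.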